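Propyl member: `CC(C)[C:1](C)=[C:2]=O.CCC[CH:4]=[O:5]>>CCC[C@@H:4]1[C@@:1](C)(C(C)C)[C:2](=O)[O:5]1`. Difluoromethyl member: `CC(C)[C:1](C)=[C:2]=O.FC(F)[CH:4]=[O:5]>>CC(C)[C@:1]1(C)[C:2](=O)[O:5][C@H:4]1C(F)F`. Each of the two reactions drawn here, read from left to right, is a [2+2] cycloaddition of a ketene with a carbonyl compound to a beta-lactone.

The single change between the two drawings is the group on C4: a propyl group in the propyl member, a difluoromethyl group in the difluoromethyl member. Propyl is a straight chain of three carbons, joined through its end carbon; difluoromethyl is one carbon bearing two fluorines and a hydrogen. The ketene is the same molecule in both: C1 carries a methyl group and an isopropyl group and is double-bonded to C2, and C2 is double-bonded to an unlabelled oxygen. The partner is an aldehyde each time, with C4 carrying a hydrogen and double-bonded to O5. In both members two bonds form, C1-C4 and C2-O5. Nothing breaks outright: C1-C2 drops to a single bond, and C4-O5 drops to a single bond. Note for later: the changed group sits directly on a reacting atom, one that gains a bond. Each product has a four-membered ring of C1, C2, O5 and C4, with C2 as the ring's carbonyl carbon. C1 and C4 are both stereocentres as drawn.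

Every barrier below is an electronic energy at B3LYP-D3(BJ)/def2-SVP; the two barriers have the same kind of zero: the separated molecules; two barriers that lie 1.0 kcal/mol or less apart count as too close to call; each structure is the one optimised in the gas phase, with the solvent model added by a single-point calculation. The barriers in the gas phase are 21.4 kcal/mol for the propyl member and 18.4 kcal/mol for the difluoromethyl member; the gap is 3.0 kcal/mol, and the lower barrier is the difluoromethyl member's. In a conductor-like polarizable continuum model of toluene, the propyl member has a barrier of 21.8 kcal/mol and the difluoromethyl member one of 18.1 kcal/mol; the gap is 3.7 kcal/mol, and the lower barrier is the difluoromethyl member's. Between the gas phase and the conductor-like model of toluene the two barriers move by +0.4 kcal/mol (the propyl member) and -0.3 kcal/mol (the difluoromethyl member); the gap, the difluoromethyl member's barrier less the propyl member's, goes from -3.0 kcal/mol to -3.7 kcal/mol: a move of 0.7 kcal/mol. Across 458 counted pairs of 356 reactions in this class, the sizes of the moves have these medians: 0.5 kcal/mol for a barrier, 0.3 kcal/mol for a gap; for eight of ten gaps the move is 0.7 kcal/mol or less; the order that is called in the gas phase, in 335 pairs, stands in the conductor-like model of toluene in 318, is turned round in none and is too close to call in 17; this pair is one of those counted. Turning to a further pair of the class, the estimate of the gap in the conductor-like model of toluene is the gap in the gas phase, to within 0.7 kcal/mol in eight cases of ten; a barrier by itself moves by 0.5 kcal/mol in the median, more than a gap (0.3 kcal/mol) but less than twice as far; the 0.7 kcal/mol comes from the spread of the gaps' moves and says nothing of the error of the continuum model. This pair's gap moves by 0.7 kcal/mol, within the allowance of 0.7 kcal/mol; the pair's order holds: the difluoromethyl member has the lower barrier in the gas phase and in the conductor-like model of toluene.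

How often such an estimate holds was counted on some computed cases of the class; for further cases it may hold less often.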